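The forecaster could see the drawn reaction, the bonds that change, the level and the medium. It could see no calculated number. The drawing is this: `O=C1CC[N+:8](=[CH2:9])[N-:5]1.C[C:6](CO)=[CH2:4]>>C[C@@:6]1(CO)[CH2:9][N:8]2CCC(=O)[N:5]2[CH2:4]1`.

The step drawn here, read from left to right, is a 1,3-dipolar cycloaddition of an azomethine imine to an alkene.

Partner A is `[CH2:9]=[N+:8]1CCC(=O)[N-:5]1`, which bears N5, N8 and C9, and partner B is `[CH2:4]=[C:6](C)CO`, which bears C4 and C6. Partner A is a five-membered ring with a carbonyl group. In that ring N5 bears the negative formal charge and N8 the positive one, and C9 is the methylene end doubly bonded to N8. Partner B carries a methyl and a hydroxymethyl group on C6 and ends in the methylene C4. Two bonds form, C9-C6 and N5-C4. C9-N8 drops to a single bond, and C6-C4 drops to a single bond. The drawn product holds two five-membered rings that share the bond between its two nitrogens.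

How high should the barrier be? The forecaster reasoned that the alkene would offer no conjugating acceptor or donor and that the frontier orbital match would be modest. C9 should also have to approach a fully substituted carbon, and that should raise the barrier somewhat.

How long should the forming bonds be at the transition state? The forecaster reasoned that the substituents on C6 would lengthen C9-C6. N5 should reach the exposed methylene C4 easily. The forecaster concluded that the two forming distances would be fairly similar.

What should the transition state look like? The forecaster expected both bonds to be still short of their final lengths. It expected only modest distortion of the two partners, and it concluded that the transition state would be central.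

Now the calculation, one question at a time, and the lengths open it. The optimised structure has C9-C6 measuring 2.15 Å at the transition state. The forecast of 2.30 Å for C9-C6 proved 0.15 Å too long, which counts as a hit. On the nitrogen side the same structure has N5-C4 measuring 2.19 Å. The forecast of 2.20 Å for N5-C4 proved 0.01 Å too long, which counts as a hit. For scale, the new ring ends up with C9-C6 measuring 1.55 Å at the product end of the path and N5-C4 measuring 1.44 Å.

Which motion carries the structure over the top? The calculation assigns a single imaginary frequency of 403i cm-1. Of the stretching of the two forming bonds in the imaginary mode, C9-C6 makes up 66%, and of the stretching of the two forming bonds in the imaginary mode, N5-C4 makes up 34%.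

The next question concerns the bonding itself. By bond order is meant the Wiberg bond order in the IAO basis, by charge the IAO charge, at B3LYP-D3(BJ)/def2-SVP. The two new bonds show a bond order of 0.40 for C9-C6 at the transition state and a bond order of 0.35 for N5-C4. The two drawn double bonds show a bond order of 1.35 for C9-N8 and a bond order of 1.46 for C6-C4.

What happens to the charges at the two ends of one new bond? The path starts with N5 with a charge of -0.36 e at the reactant end of the path and arrives at N5 with a charge of -0.28 e at the transition state. Its alkene partner starts as C4 with a charge of -0.34 e at the reactant end of the path and arrives as C4 with a charge of -0.24 e at the transition state.

What is the look of the transition state? Along the path the bonds change in one stage. C9-C6 stands at 42% of its change in bond order at the transition state, and N5-C4 stands at 35% of its change in bond order. On average the two forming bonds stand at 38% of their change in bond order, with a synchronicity of 0.91 at the transition state. The blind forecast that the transition state would be central does not hold: this is an early transition state.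

Which pair of frontier orbitals stands closer? The gap from the HOMO of partner A to the LUMO of partner B at B3LYP-D3(BJ)/def2-SVP, 6.6 eV, is larger than the gap from the HOMO of partner B to the LUMO of partner A at B3LYP-D3(BJ)/def2-SVP, 5.2 eV.

What does it cost to bring the two molecules into this shape? Here the level is ωB97M-V/def2-TZVP//B3LYP-D3(BJ)/def2-SVP in the gas phase, energies are told in electronic energy with zero-point energy and a barrier is measured from the separated molecules, save where something else is named. Partner A comes to the encounter with an electronic distortion energy of partner A of 15.2 kcal/mol at B3LYP-D3(BJ)/def2-SVP in the gas phase. Partner B comes with an electronic distortion energy of partner B of 13.9 kcal/mol at B3LYP-D3(BJ)/def2-SVP in the gas phase. Against these stands an electronic interaction energy of -22.7 kcal/mol between the two distorted partners at the transition state at B3LYP-D3(BJ)/def2-SVP in the gas phase.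

That leaves the energies of the step itself. Across the whole step the calculation arrives at a reaction energy that comes to -42.9 kcal/mol between the separate, relaxed molecules of the two sides, in electronic energy with zero-point energy at ωB97M-V/def2-TZVP//B3LYP-D3(BJ)/def2-SVP in the gas phase. One figure for the climb is a 6.3 kcal/mol barrier above the separated molecules, in electronic energy at B3LYP-D3(BJ)/def2-SVP in the gas phase. The reference figure for the step is a 14.3 kcal/mol barrier above the separated molecules, in electronic energy with zero-point energy at ωB97M-V/def2-TZVP//B3LYP-D3(BJ)/def2-SVP in the gas phase. The blind forecast of 19.0 kcal/mol for the barrier in electronic energy with zero-point energy above the separated molecules at ωB97M-V/def2-TZVP//B3LYP-D3(BJ)/def2-SVP in the gas phase proved 4.7 kcal/mol too high.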